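The question is how high the barrier of this step is and how that number depends on the way it is counted.

The reaction is `CC[C:8](C)=[N+:1]=[N-:7].CC(C)[C:3]#[C:6]C>>CC[C@:8]1(C)[N:1]=[N:7][C:6](C)=[C:3]1C(C)C`. C8 carries an ethyl and a methyl group and is bonded to N1, and N7 is the terminal nitrogen. In the alkyne, C3 carries the isopropyl group and C6 carries a methyl group. The bonds C8-C3 and N7-C6 form, and C8-N1 drops to a single bond. The drawn product has a five-membered ring with C8 as a quaternary carbon.

The step drawn here, read from left to right, is a 1,3-dipolar cycloaddition of a diazo compound to an alkyne.

The forecaster reasoned that the two alkyl groups on C8 raise the filled frontier orbital of the dipole. It reasoned that the alkyl groups of the alkyne raise both of its frontier orbitals. The forecaster judged that the alkyne is unactivated and that the orbital gap would be modest. The isopropyl group on C3 should press on the groups of C8 and push the barrier up. The forecaster reasoned that losing the triple bond and the cumulated diazo unit would release energy. It reasoned that the new ring would gain no extra stabilisation. It expected the quaternary C8 and its neighbours to eat into that release.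

One convention serves this answer: energies are given in electronic energy at ωB97M-V/def2-TZVP//B3LYP-D3(BJ)/def2-SVP in the gas phase and a barrier is counted from the separated molecules, unless something else is named. The calculation finds a 14.4 kcal/mol barrier in electronic energy above the separated molecules at ωB97M-V/def2-TZVP//B3LYP-D3(BJ)/def2-SVP in the gas phase. The blind forecast of 21.0 kcal/mol for the barrier in electronic energy above the separated molecules at ωB97M-V/def2-TZVP//B3LYP-D3(BJ)/def2-SVP in the gas phase lies 6.6 kcal/mol over the calculated value.

The kinds of energy follow in turn. Next in the series stands a 15.5 kcal/mol barrier in electronic energy with zero-point energy above the separated molecules at ωB97M-V/def2-TZVP//B3LYP-D3(BJ)/def2-SVP in the gas phase. The next quantity is the heat taken up at constant pressure in going to the saddle point. For this quantity the saddle point shows a 14.9 kcal/mol barrier in enthalpy above the separated molecules at ωB97M-V/def2-TZVP//B3LYP-D3(BJ)/def2-SVP in the gas phase. Free energy enters with a 29.3 kcal/mol barrier in free energy (harmonic, 1 atm) above the separated molecules at ωB97M-V/def2-TZVP//B3LYP-D3(BJ)/def2-SVP in the gas phase. The treatment of low modes brings a 29.6 kcal/mol barrier in free energy (low modes after Grimme, 1 atm) above the separated molecules at ωB97M-V/def2-TZVP//B3LYP-D3(BJ)/def2-SVP in the gas phase. The standard state then gives a 27.4 kcal/mol barrier in free energy (harmonic, 1 M) above the separated molecules at ωB97M-V/def2-TZVP//B3LYP-D3(BJ)/def2-SVP in the gas phase. With both settings the step has a 27.7 kcal/mol barrier in free energy (low modes after Grimme, 1 M) above the separated molecules at ωB97M-V/def2-TZVP//B3LYP-D3(BJ)/def2-SVP in the gas phase.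

From where is the climb counted? The complex of the two partners serves as a second zero, with a 19.3 kcal/mol barrier in electronic energy above the complex of the two partners at ωB97M-V/def2-TZVP//B3LYP-D3(BJ)/def2-SVP in the gas phase. That zero also yields a 23.1 kcal/mol barrier in free energy (harmonic, 1 M) above the complex of the two partners at ωB97M-V/def2-TZVP//B3LYP-D3(BJ)/def2-SVP in the gas phase.

Where does the step lead? The step reaches a reaction energy that comes to -58.9 kcal/mol in electronic energy between the separate, relaxed molecules of the two sides at ωB97M-V/def2-TZVP//B3LYP-D3(BJ)/def2-SVP in the gas phase. The blind forecast of -50.0 kcal/mol for the reaction energy in electronic energy between the separate, relaxed molecules of the two sides at ωB97M-V/def2-TZVP//B3LYP-D3(BJ)/def2-SVP in the gas phase lies 8.9 kcal/mol over the calculated value. The path has a reaction energy that comes to -54.0 kcal/mol in electronic energy between the minima at the two ends of the path at ωB97M-V/def2-TZVP//B3LYP-D3(BJ)/def2-SVP in the gas phase. The same path shows a reaction energy that comes to -48.6 kcal/mol in electronic energy between the minima at the two ends of the path at B3LYP-D3(BJ)/def2-SVP in the gas phase.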